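The forecaster could see the two drawn structures, the list of bonds that change, the level of theory and the medium; no energy, no distance and no bond order of the calculation was at hand. As to the structures, partner A is `C=CC[N+:5](=[CH2:1])[O-:2]`, which bears C1, O2 and N5, and partner B is `C[C:7]#[C:4]C(F)(F)F`, which bears C4 and C7. In partner A the methylene carbon C1 is doubly bonded to the positively charged nitrogen N5, which also carries the negatively charged oxygen O2 and an allyl group. In partner B the triple bond C4-C7 has a trifluoromethyl group on C4 and a methyl group on C7. The product `C=CC[N:5]1[CH2:1][C:4](C(F)(F)F)=[C:7](C)[O:2]1` is a ring of five atoms. In it C1-C4 forms and O2-C7 forms, while C1-N5 drops to a single bond, C4-C7 drops from a triple to a double bond and the formal charges on nitrogen and oxygen are gone.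

The forecaster reasoned that the trifluoromethyl group should pull down the empty orbital of the alkyne and bring it closer to the filled orbital of the other molecule. On this ground the barrier was expected to lie below that of an alkyne without such a group. The forecaster thought that alkynes react somewhat less readily than alkenes, and that the methyl group on C7 would add some resistance. The allyl group was expected to take no part. For the geometry, the forecaster mistook C1 for the nucleophilic end, which in a nitrone such as partner A is the oxygen, and pictured C1 attacking the carbon that bears the trifluoromethyl group, so that this contact should be the tighter one at the saddle point. By the same mistake the forecaster judged oxygen the poorer nucleophile; it also judged C7 the less electrophilic carbon, though C7 is probably the more electrophilic one, and concluded that the oxygen contact should still be the longer one. The forecaster argued that the forming bonds would still be long against their final values while the charges should already be rearranging, and it reasoned from this that the transition state should be central.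

The geometry comes first. In the optimised saddle point the reacting atoms close a ring of five atoms, with a C1-C4 distance of 2.18 Å at the transition state. The forecast of 2.15 Å for C1-C4 was 0.03 Å too short, which counts as a hit. The other contact of the ring appears with an O2-C7 distance of 2.15 Å. For the oxygen end, the forecast of 2.40 Å for O2-C7 was 0.25 Å too long.

The next question is how far the bonding has come at this point; by bond order is meant the Wiberg bond order in the IAO basis, by charge the IAO charge, at B3LYP-D3(BJ)/def2-SVP. On that scale C1-C4 stands at 32% of its change in bond order at the transition state, and O2-C7 stands at 27% of its change in bond order. The position of the saddle point along the path is then settled: the blind forecast that the transition state would be central does not hold: the saddle point is early.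

The height of the barrier remains. A convention is needed for it: what follows is electronic energy at ωB97M-V/def2-TZVP on geometries from B3LYP-D3(BJ)/def2-SVP in the gas phase wherever nothing else is named, with each barrier counted from the complex of the two partners. The climb to the saddle point comes out as a barrier of 13.7 kcal/mol in electronic energy above the complex of the two partners at ωB97M-V/def2-TZVP//B3LYP-D3(BJ)/def2-SVP in the gas phase. Regarding that height, the blind forecast of 16.0 kcal/mol for the barrier in electronic energy above the complex of the two partners at ωB97M-V/def2-TZVP//B3LYP-D3(BJ)/def2-SVP in the gas phase was 2.3 kcal/mol too high.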